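At the reactant end of the path, before any bond has started to change, the two partners are still two separate molecules, and the drawing of the whole step tells me what I have to keep track of: `C/[CH:3]=[S+:1]/[O-:2].FC(F)(F)[C:7]#[CH:6]>>C[C@H:3]1[S:1][O:2][CH:6]=[C:7]1C(F)(F)F`. The step drawn here, read from left to right, is a 1,3-dipolar cycloaddition of a sulfine (a thiocarbonyl oxide) to an alkyne.

Take the left-hand partner, `C/[CH:3]=[S+:1]/[O-:2]`, atom by atom. C3 is a carbon with one hydrogen and a methyl group on it, and it is double-bonded to S1. S1 carries the formal plus charge and is singly bonded to O2, which carries the formal minus charge. That chain of three atoms, C3, S1 and O2, is the part that reacts, and its two ends are C3 and O2.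

The other partner, `FC(F)(F)[C:7]#[CH:6]`, is a three-carbon alkyne. C6 is the end of the triple bond and carries a hydrogen. C7 is the inner carbon of the triple bond and carries the trifluoromethyl group. The two alkyne carbons are therefore different, and it makes a difference to the product which end of the chain meets which of them.

The product, `C[C@H:3]1[S:1][O:2][CH:6]=[C:7]1C(F)(F)F`, settles that as drawn. C3 is now bonded to C7, and O2 is now bonded to C6. These are the two new bonds: C3-C7 forms and O2-C6 forms. The oxygen ends up on the alkyne carbon with the hydrogen, and the carbon with the methyl group ends up next to the carbon with the trifluoromethyl group. C3, S1, O2, C6 and C7 now make one closed ring.

Inside that ring, C3-S1 drops to a single bond, and C7-C6 goes from triple to double. S1-O2 is drawn single on both sides of the step, and the formal charges on S1 and O2 are gone from the product. Nothing is drawn as broken outright: every atom of both partners is still there in the product, and no fragment leaves.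

Now the substituents at the reacting atoms in the product. C3 has its methyl group and its hydrogen and is a stereocentre, drawn with one definite configuration. C7 keeps the trifluoromethyl group, C6 keeps its hydrogen, and S1 and O2 carry no substituent. At the saddle point the reacting atoms form a ring of five atoms.

Counted from the complex of the two partners, the energies are electronic, at B3LYP-D3(BJ)/def2-SVP in the gas phase; how far a bond has come is measured by the share made of its change in Wiberg bond order from end to end of the path. 14.6 kcal/mol up to the saddle point, -64.5 kcal/mol from end to end of the path. The saddle point has C3-C7 at 2.35 Å (bond order 0.28) and O2-C6 at 2.02 Å (bond order 0.36). There the two forming bonds have come 29% of their way on the mean; in its class, 405 steps computed alike, the median is 30% and eight of ten lie between 28% and 31%: this step lies at the lower edge of that span, within a point of its end. Halved at the median of their reaction energies, -57.5 kcal/mol, these steps show a median of 29% at the saddle points of the more downhill half and of 30% in the other half: within a point of each other: in this class the two halves do not part; this step is of the more downhill half. Over 87 classes computed alike the classes' saddle points lie at a median of 27% in the most downhill third of the classes, by their median reaction energies (-107.9 kcal/mol to -31.5 kcal/mol), of 39% in the middle third and of 51% in the third at the uphill end (-9.5 kcal/mol to +39.7 kcal/mol); this step's class, at -57.5 kcal/mol, stands in the first third; for related steps textbooks know this direction, the more downhill the earlier the saddle point, as the Hammond postulate. Within 2 points of the median of this step's class: there lie eight of ten or more of its steps, and so much a next step of the class has to allow for. Oxidised sulfur needs a larger basis than def2-SVP. On the same geometries the more reliable ωB97M-V/def2-TZVP gives this step a barrier of 21.8 kcal/mol and a reaction energy of -54.2 kcal/mol. At ωB97M-V/def2-TZVP the median reaction energy for this step's class would be about -50 kcal/mol in place of -57.5 kcal/mol.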